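What happens to the barrier of this ring closure when the bromine on the alkyne is replaced by a methylthio group?

Begin with the drawing, here for the methylthio member: `CC(C)(C)[C:1]#[N+:4][CH2-:3].CS[C:7]#[CH:5]>>CS[C:7]1=[CH:5][C:1](C(C)(C)C)=[N:4][CH2:3]1`. The tert-butyl group sits on C1, C3 is a methylene end, and C5 carries only its hydrogen. C7 carries the group that varies, and the bromo member has the partner `[CH:5]#[C:7]Br` in place of `[CH:5]#[C:7]SC`. C1-C5 forms and C3-C7 forms. The product is a ring of five atoms. The varied group stands directly on C7, an atom that gains a bond.

From these structures the forecaster reasoned that the dipole would attack as the nucleophile through C3 and that the alkyne would serve as the electrophile. It expected bromine to withdraw electron density through its bond to C7 and to give little back. The forecaster thought the sulfur lone pair would push electron density onto the alkyne carbons and hinder the attack at C7. The forecaster argued that the methylthio group would also stand in the way of the incoming C3. The forecaster concluded that the bromo member would have the lower barrier, and it guessed the size of the gap.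

Here the level is ωB97M-V/def2-TZVP//B3LYP-D3(BJ)/def2-SVP in the gas phase, energies are told in electronic energy and a barrier is measured from the separated molecules, save where something else is named. The blind forecast that the bromo member would have the lower barrier does not hold: the barrier in electronic energy above the separated molecules at ωB97M-V/def2-TZVP//B3LYP-D3(BJ)/def2-SVP in the gas phase for the methylthio member, 4.4 kcal/mol, is lower than that for the bromo member, 6.4 kcal/mol. As for the size of the difference, the blind forecast of 2.5 kcal/mol for the gap by which the bromo member would lie below the other, both barriers taken in electronic energy above the separated molecules at ωB97M-V/def2-TZVP//B3LYP-D3(BJ)/def2-SVP in the gas phase, came out 4.5 kcal/mol too large. Read from one member to the other, the barrier in electronic energy above the separated molecules at ωB97M-V/def2-TZVP//B3LYP-D3(BJ)/def2-SVP in the gas phase of the methylthio member lies 2.0 kcal/mol below that of the bromo member.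

Now look inside each transition state. A word on the terms comes in here: charges are IAO charges and bond orders are Wiberg bond orders in the IAO basis, at B3LYP-D3(BJ)/def2-SVP. The transition state is early in both members. The varied group sits on C7. The bond to ask about next is C3-C7, and then C1-C5 at the other alkyne carbon. The two members are about the same in the share of its change in bond order that C1-C5 has made, the share of its change in bond order that C3-C7 has made, the charge on C1 and the charge on C3, all at the transition state. Within the bromo member, at the transition state of the bromo member, C3-C7 and C1-C5 are about equally far along.

The alkyne carbons themselves remain to be compared. At the atom that bears the varied group, the charge on C7 at the transition state of the bromo member, -0.21 e, is more positive than that at the transition state of the methylthio member, -0.25 e. At the other end of the alkyne, the charge on C5 at the transition state of the bromo member, -0.23 e, is more positive than that at the transition state of the methylthio member, -0.26 e.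

Where does the step end? The reaction energy in electronic energy between the separate, relaxed molecules of the two sides at ωB97M-V/def2-TZVP//B3LYP-D3(BJ)/def2-SVP in the gas phase for the bromo member, -103.9 kcal/mol, is lower than that for the methylthio member, -100.0 kcal/mol. A second pair of barriers completes the comparison: the barrier in electronic energy above the separated molecules at B3LYP-D3(BJ)/def2-SVP in the gas phase for the methylthio member, 1.4 kcal/mol, is lower than that for the bromo member, 3.9 kcal/mol.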